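What actually happens in this reaction, and where along the way does its barrier lie: `C[Si](C)(C)[C:6](C)=[N+:8]=[N-:7].Br[C:5]#[CH:1]>>C[Si](C)(C)[C@:6]1(C)[N:8]=[N:7][C:5](Br)=[CH:1]1`?

Start with the bonds. Two bonds have to be made, C6-C1 and N7-C5, and nothing in the drawing is broken outright. C6 is the diazo carbon, the one carrying the methyl group and the trimethylsilyl group. N8 is bonded to it and has a formal plus charge, and N7 stands at the end of the chain with a formal minus charge. On the other partner, C1 carries the hydrogen and C5 the bromine, and the two are joined by a triple bond.

Now read the right-hand side. C6-N8 drops to a single bond. C1-C5 is a double bond there. N8-N7 is drawn double on both sides. The atoms C6, N8, N7, C5 and C1 make up a ring of five, and the formal charges are gone. C6 holds four single bonds, to silicon, to its methyl group, to N8 and to C1. Bromine stays on C5 and hydrogen on C1.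

The step drawn here, read from left to right, is a 1,3-dipolar cycloaddition of a diazo compound to an alkyne.

What the structures leave open are three things: where the transition state lies, how high the barrier is, and how much energy separates the two ends of the path. To talk about these, unless something else is named, an energy here is an electronic energy at B3LYP-D3(BJ)/def2-SVP in the gas phase, and a barrier is counted from the complex of the two partners. For the bonds, by bond order is meant the Wiberg bond order in the IAO basis.

Watch the two pairs of atoms that have to meet, C6 with C1 and N7 with C5. How far apart do they stand a stretch along the path? 25% into the stretch of the path in which the bonds change, the electronic energy at B3LYP-D3(BJ)/def2-SVP in the gas phase stands at 14.6 kcal/mol above the complex of the two partners; C6-C1 is 2.32 Å long (bond order 0.24), N7-C5 is 2.38 Å long (0.20).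

Where does the transition state lie? The transition state lies at 29% of the stretch of the path in which the bonds change. Judged by how far the bond changes have come, the transition state is early. The path runs in one stage.

How high is the barrier? The path has a 14.7 kcal/mol barrier in electronic energy above the complex of the two partners at B3LYP-D3(BJ)/def2-SVP in the gas phase. Beside it stands a 16.8 kcal/mol barrier in electronic energy above the complex of the two partners at ωB97M-V/def2-TZVP//B3LYP-D3(BJ)/def2-SVP in the gas phase.

Now look again at C6-C1 and N7-C5, beyond the transition state: how long are they there? 77% into the stretch of the path in which the bonds change, the electronic energy at B3LYP-D3(BJ)/def2-SVP in the gas phase stands at 25.8 kcal/mol below the complex of the two partners; C6-C1 is 1.69 Å long (bond order 0.91), N7-C5 is 1.77 Å long (0.83).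

Note that the point at 77% of that stretch is not the path's end: its energy stands 31.4 kcal/mol above the minimum at the product end of the path. The calculation gives a -57.2 kcal/mol reaction energy in electronic energy between the minima at the two ends of the path at B3LYP-D3(BJ)/def2-SVP in the gas phase.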